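In `Cc1ccc([C:5](=O)[O:7]/[CH:3]=[CH:2]\[CH:1]=[N:4]\C)cc1>>Cc1ccc([C:5](=O)[N:4](C)/[CH:1]=[CH:2]\[CH:3]=[O:7])cc1`, the bond N4-C5 forms and the bond O7-C5 breaks. As drawn, from left to right, this step is a 1,5-shift of an acyl group from oxygen to nitrogen. The reactant is an enol ester of para-methylbenzoic acid with an imine at the end of its chain. The acyl carbon C5 carries a carbonyl oxygen and a para-tolyl ring, and its single bond to O7 ties it to the chain. O7 stands on C3, a vinylic carbon with one hydrogen. C3 is joined by a double bond to C2, C2 by a single bond to C1, and C1 by a double bond to N4. N4 bears a methyl group, and its only other partner is C1. Across the double bond between C3 and C2, O7 and C1 are drawn cis. The product is an amide of the same acid, with an aldehyde at the other end of the chain. N4 now stands between three carbons: C5, C1 and the methyl carbon. C5 passes from O7 to N4, so N4-C5 is the new bond on the product side and O7-C5 is lost. O7 ends as the carbonyl oxygen of the aldehyde, with C3 as its carbon. In the chain, C1-C2 rises to a double bond, C2-C3 drops to a single bond, C3-O7 rises to a double bond, and N4-C1 drops to a single bond. Across the double bond between C1 and C2, N4 and C3 are drawn cis. Both levels are run on one set of geometries, from B3LYP-D3(BJ)/def2-SVP; all energies are electronic energies in the gas phase; by reaction energy is meant the difference between the reactant and the product, each at its lowest located minimum. The reaction energy of this step is -6.0 kcal/mol at B3LYP-D3(BJ)/def2-SVP, -4.4 kcal/mol at B3LYP-D3(BJ)/def2-TZVP: the reaction energy shifts by +1.6 kcal/mol. For this class (156 counted steps), the shift has a median of +1.5 kcal/mol, eight of ten from +0.6 kcal/mol to +2.4 kcal/mol; among those counted, this step lies inside that span. Given a further step of the class, its reaction energy at B3LYP-D3(BJ)/def2-SVP plus 1.5 kcal/mol stands for the one at B3LYP-D3(BJ)/def2-TZVP, with a margin of 0.9 kcal/mol (how far the span above reaches from its median); it is the shift's spread that the margin measures: how near either level comes to the true value is another matter. Worked on this step, -6.0 kcal/mol plus 1.5 kcal/mol makes -4.5 kcal/mol, where B3LYP-D3(BJ)/def2-TZVP gives -4.4 kcal/mol; the difference, 0.1 kcal/mol, is inside the margin.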